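Look first at what sits on the reacting atoms. In `COC(=O)[CH:1]=[N+:4]=[N-:8]` the carbon C1 carries a methyl ester group and is joined through N4 to the terminal nitrogen N8. In `C[C:7]([N+](=O)[O-])=[CH2:5]` the carbon C7 carries a methyl group and a nitro group, while C5 is a plain methylene end. Which bonds must be made? C1-C5 forms and N8-C7 forms, and the result is the ring of `COC(=O)[C@H]1C[C@@](C)([N+](=O)[O-])N=N1`. At the saddle point the reacting atoms form a ring of five atoms.

What would you say about the barrier from the drawings alone? The forecaster reasoned that the ester group makes the diazo partner a weaker donor. It reasoned that the nitro group makes the alkene a strong acceptor. The forecaster expected a price for bringing two such partners close and for making C7 a fully substituted centre. On the reaction energy, the forecaster argued that two new sigma bonds replace weaker pi bonding, so that the step should release much energy. It thought that the ring and the lost conjugation of ester and nitro groups would take back a part.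

Now you need a convention: what follows is electronic energy at ωB97M-V/def2-TZVP on geometries from B3LYP-D3(BJ)/def2-SVP in the gas phase wherever nothing else is named, with each barrier counted from the separated molecules. About the height of the saddle point, the blind forecast of 14.0 kcal/mol for the barrier in electronic energy above the separated molecules at ωB97M-V/def2-TZVP//B3LYP-D3(BJ)/def2-SVP in the gas phase was exactly right, which counts as a hit. For the balance between the two sides, the blind forecast of -33.0 kcal/mol for the reaction energy in electronic energy between the separate, relaxed molecules of the two sides at ωB97M-V/def2-TZVP//B3LYP-D3(BJ)/def2-SVP in the gas phase was 1.5 kcal/mol too low, which counts as a hit.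

How does the same saddle point read in other kinds of energy? Step by step, going from electronic energy to electronic energy with zero-point energy at B3LYP-D3(BJ)/def2-SVP in the gas phase raises the barrier, counted from the separated molecules, by 1.3 kcal/mol. Next, going from electronic energy to enthalpy at B3LYP-D3(BJ)/def2-SVP in the gas phase moves the barrier, counted from the separated molecules, by 0.8 kcal/mol, which counts as about the same. With the free energy, going from electronic energy to free energy (harmonic, 1 atm) at B3LYP-D3(BJ)/def2-SVP in the gas phase raises the barrier, counted from the separated molecules, by 14.4 kcal/mol. What is the treatment of low modes after Grimme? Each vibration's entropy is placed between that of a harmonic oscillator and that of a free rotor, the closer to the rotor the softer the vibration, while zero-point energy and enthalpy stay harmonic. With it, going from electronic energy to free energy (low modes after Grimme, 1 atm) at B3LYP-D3(BJ)/def2-SVP in the gas phase raises the barrier, counted from the separated molecules, by 15.0 kcal/mol. Change the standard state of the harmonic value and you obtain a 26.6 kcal/mol barrier in free energy (harmonic, 1 M) above the separated molecules at ωB97M-V/def2-TZVP//B3LYP-D3(BJ)/def2-SVP in the gas phase.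

And what do other levels say? Side by side, on the geometries optimised at B3LYP-D3(BJ)/def2-SVP, the saddle point's and those of the minima on both sides, the barrier in electronic energy above the separated molecules in the gas phase comes to 9.4 kcal/mol at B3LYP-D3(BJ)/def2-SVP, 16.9 kcal/mol at B3LYP/6-31G(d), 11.0 kcal/mol at M06-2X/6-31G(d), 12.8 kcal/mol at ωB97X-D/def2-SVP and 14.0 kcal/mol at ωB97M-V/def2-TZVP.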